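Student: Which bonds change when `C[N-][N+]#CC(F)(F)F` meets `C#CC`, and between which atoms?

Tutor: The ring of atoms in which the bonds change can be read from the labelled reaction: `C[N-:7][N+:9]#[C:2]C(F)(F)F.C[C:3]#[CH:1]>>C[n:7]1[n:9][c:2](C(F)(F)F)[cH:1][c:3]1C`. As drawn, from left to right, this step is a 1,3-dipolar cycloaddition of a nitrile imine to an alkyne. At the saddle point N7, N9, C2, C1 and C3 form a ring of five atoms, and every bond that changes lies in that ring.

Take the nitrile imine atom by atom. N7 bears a methyl group and the formal negative charge. N9, its neighbour, bears the formal positive charge and has no substituent of its own. C2 is joined to N9 by a triple bond as drawn and bears the trifluoromethyl group. The reacting chain of this molecule therefore has N7 and C2 as its ends, with N9 between them.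

The alkyne is propyne. Its triple bond joins C3, which bears a methyl group, to C1, which bears a hydrogen atom.

Two bonds form between the two molecules. C2-C1 joins the carbon with the trifluoromethyl group to the carbon with the hydrogen atom. N7-C3 joins the nitrogen with the methyl group to the carbon with the methyl group. C2-N9 and C1-C3 are drawn as triple bonds on the left and as ring bonds on the right, and N9-N7 stands in the ring on the right.

What is new in `C[c:3]1[cH:1][c:2](C(F)(F)F)[n:9][n:7]1C` is a pyrazole ring, closed by those two new bonds and free of formal charges: its carbons C2, C1 and C3 bear the trifluoromethyl group, the hydrogen atom and a methyl group, and N7 bears its methyl group beside C3.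

Counted from the separated molecules; in this class two molecules meet at the saddle point; all at B3LYP-D3(BJ)/def2-SVP in the gas phase, the geometries and harmonic frequencies too. Zero-point energy is what a molecule's vibrations keep at absolute zero; a barrier takes in its change from starting point to saddle point. The barrier goes from 3.9 kcal/mol in electronic energy to 4.6 kcal/mol with zero-point energy: by +0.7 kcal/mol. 108 reactions counted for the class: a median correction of +0.8 kcal/mol, four in five between +0.5 kcal/mol and +1.1 kcal/mol. Adding 0.8 kcal/mol to the electronic barrier of each of these reactions gave the one with zero-point energy to within 0.3 kcal/mol in at least four cases in five: the margin to keep. This reaction's own sum, 4.7 kcal/mol, misses the computed 4.6 kcal/mol by 0.1 kcal/mol: inside the margin.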